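`[CH:9]#[N+:2][O-:3].C1CC[C:6](=[S:7])C1`

Five atoms make up the ring in which the bonds change at the transition state: C9, N2, O3, C6 and S7. The reaction as drawn is `[CH:9]#[N+:2][O-:3].C1CC[C:6](=[S:7])C1>>C1CC[C:6]2(C1)[O:3][N:2]=[CH:9][S:7]2`. The step drawn here, read from left to right, is a 1,3-dipolar cycloaddition of a nitrile oxide to a thiocarbonyl group. On the left stand two separate molecules, and on the right stands one. C9, the carbon that carries the lone hydrogen, bonds to sulfur: C9-S7 forms. The oxygen goes to the thiocarbonyl carbon: O3-C6 forms. S7-C6 drops to a single bond. C9-N2 is drawn as a triple bond on the left and as a double bond on the right. In the product C6 belongs to two five-membered rings, the new one and the carbon ring it started in.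

Before anyone writes a barrier in a notebook, two questions need an answer. How high is the saddle point above the starting complex? And how far does that figure move as each term is brought in, one at a time?

Energies are given in electronic energy at ωB97M-V/def2-TZVP//B3LYP-D3(BJ)/def2-SVP in the gas phase, unless something else is named, and a barrier is counted from the complex of the two partners. On that footing the saddle point carries an 11.5 kcal/mol barrier in electronic energy above the complex of the two partners at ωB97M-V/def2-TZVP//B3LYP-D3(BJ)/def2-SVP in the gas phase. The first term to bring in is the zero-point energy. With it the saddle point carries a 12.0 kcal/mol barrier in electronic energy with zero-point energy above the complex of the two partners at ωB97M-V/def2-TZVP//B3LYP-D3(BJ)/def2-SVP in the gas phase. As a shift, going from electronic energy to electronic energy with zero-point energy at B3LYP-D3(BJ)/def2-SVP in the gas phase moves the barrier, counted from the complex of the two partners, by 0.5 kcal/mol, which counts as about the same. Enthalpy comes next, with a 10.9 kcal/mol barrier in enthalpy above the complex of the two partners at ωB97M-V/def2-TZVP//B3LYP-D3(BJ)/def2-SVP in the gas phase. For this term, going from electronic energy to enthalpy at B3LYP-D3(BJ)/def2-SVP in the gas phase moves the barrier, counted from the complex of the two partners, by 0.6 kcal/mol, which counts as about the same. Next on the list is free energy, where the saddle point carries a 14.2 kcal/mol barrier in free energy (harmonic, 1 atm) above the complex of the two partners at ωB97M-V/def2-TZVP//B3LYP-D3(BJ)/def2-SVP in the gas phase. As a shift, going from electronic energy to free energy (harmonic, 1 atm) at B3LYP-D3(BJ)/def2-SVP in the gas phase raises the barrier, counted from the complex of the two partners, by 2.7 kcal/mol.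

The vibrations can be handled another way. The treatment of low modes after Grimme gives each vibration an entropy lying between that of a harmonic oscillator and that of a free rotor, closer to the rotor the softer the vibration, while zero-point energy and enthalpy stay harmonic. Handled like that, the saddle point carries a 13.4 kcal/mol barrier in free energy (low modes after Grimme, 1 atm) above the complex of the two partners at ωB97M-V/def2-TZVP//B3LYP-D3(BJ)/def2-SVP in the gas phase. As a shift, going from electronic energy to free energy (low modes after Grimme, 1 atm) at B3LYP-D3(BJ)/def2-SVP in the gas phase raises the barrier, counted from the complex of the two partners, by 1.9 kcal/mol.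

The last setting is the standard state. The harmonic treatment then gives a 14.2 kcal/mol barrier in free energy (harmonic, 1 M) above the complex of the two partners at ωB97M-V/def2-TZVP//B3LYP-D3(BJ)/def2-SVP in the gas phase. The treatment after Grimme gives a 13.4 kcal/mol barrier in free energy (low modes after Grimme, 1 M) above the complex of the two partners at ωB97M-V/def2-TZVP//B3LYP-D3(BJ)/def2-SVP in the gas phase.

Where does the step lead? The path ends with a reaction energy in electronic energy between the minima at the two ends of the path at ωB97M-V/def2-TZVP//B3LYP-D3(BJ)/def2-SVP in the gas phase that comes to -40.7 kcal/mol. The calculation also gives a reaction energy in electronic energy between the minima at the two ends of the path at B3LYP-D3(BJ)/def2-SVP in the gas phase that comes to -32.2 kcal/mol.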